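`C[C@H:3]1[CH:4]=[C:9](c2ccoc2)[CH2:6][C:5](=O)[O:1]1`

How high is the barrier of this step, and which number do I mean when I say "the barrier"?

Let us begin with the drawing. The ring has six atoms. C3 carries a methyl group and is bonded to the ring oxygen O1. C9 carries the furan ring and is joined to C4 by a double bond. C5 is the carbonyl carbon of the ester group, and it stands between O1 and the methylene carbon C6.

Here is the step: `C[C@H:3]1[CH:4]=[C:9](c2ccoc2)[CH2:6][C:5](=O)[O:1]1>>C/[CH:3]=[CH:4]\[C:9](c1ccoc1)=[CH2:6].O=[C:5]=[O:1]`. The step drawn here, read from left to right, is a retro-hetero-Diels-Alder loss of carbon dioxide from a 3,6-dihydro-2-pyranone to a diene. Reading the two sides, C6-C5 and C3-O1 break. C6-C9, C4-C3 and O1-C5 each rise to a double bond, and C9-C4 drops to a single bond.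

One would expect the methyl group on C3 to stabilise the carbon that loses oxygen. The furan ring should already conjugate with the forming diene at the saddle point. The forecaster reasoned that both effects would lower the barrier somewhat. The forecaster reasoned that two sigma bonds would still have to break at once. For the energy balance, the forecaster reasoned that the second carbon-oxygen double bond of carbon dioxide would largely pay for the two sigma bonds lost. Conjugation of the diene with the furan ring was expected to add further stabilisation. The forecaster still judged that the step would end slightly uphill in electronic energy.

For the numbers that come now, the level is ωB97M-V/def2-TZVP//B3LYP-D3(BJ)/def2-SVP in the gas phase and the energies are given in electronic energy, unless something else is named; a barrier is counted from the reactant at its lowest located minimum. For this step the calculation finds a barrier in electronic energy above the reactant at its lowest located minimum at ωB97M-V/def2-TZVP//B3LYP-D3(BJ)/def2-SVP in the gas phase that comes to 46.9 kcal/mol. The blind forecast of 36.0 kcal/mol for the barrier in electronic energy above the reactant at its lowest located minimum at ωB97M-V/def2-TZVP//B3LYP-D3(BJ)/def2-SVP in the gas phase was 10.9 kcal/mol too low.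

Now to your second question, the starting point. This step begins from one molecule, so there are no partners to separate. The path has a minimum of its own at the reactant end, and that is another place to start the count. Taken that way, the step has a barrier in electronic energy above the minimum at the reactant end of the path at ωB97M-V/def2-TZVP//B3LYP-D3(BJ)/def2-SVP in the gas phase that comes to 46.9 kcal/mol.

The next thing to vary is the method, on the same structures. The barrier in electronic energy above the reactant at its lowest located minimum in the gas phase, always with the saddle point and the minima on both sides as optimised at B3LYP-D3(BJ)/def2-SVP, comes to 40.6 kcal/mol at B3LYP-D3(BJ)/def2-SVP, 39.5 kcal/mol at B3LYP-D3(BJ)/6-31G(d), 43.5 kcal/mol at PBE0-D3(BJ)/def2-TZVP, 48.6 kcal/mol at ωB97X-D/def2-SVP and 46.9 kcal/mol at ωB97M-V/def2-TZVP. Against the method of the geometry, three shifts can be read one by one. In electronic energy in the gas phase, the change from B3LYP-D3(BJ)/def2-SVP to B3LYP-D3(BJ)/6-31G(d)//B3LYP-D3(BJ)/def2-SVP lowers the barrier, counted from the reactant at its lowest located minimum, by 1.1 kcal/mol. Next, in electronic energy in the gas phase, the change from B3LYP-D3(BJ)/def2-SVP to PBE0-D3(BJ)/def2-TZVP//B3LYP-D3(BJ)/def2-SVP raises the barrier, counted from the reactant at its lowest located minimum, by 2.8 kcal/mol. Then, in electronic energy in the gas phase, the change from B3LYP-D3(BJ)/def2-SVP to ωB97X-D/def2-SVP//B3LYP-D3(BJ)/def2-SVP raises the barrier, counted from the reactant at its lowest located minimum, by 7.9 kcal/mol.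

Last among the variations comes the medium around the molecule. Going from the gas phase to a conductor-like polarizable continuum model of acetonitrile at B3LYP-D3(BJ)/def2-SVP, in electronic energy, lowers the barrier, counted from the reactant at its lowest located minimum, by 4.1 kcal/mol, and going from the gas phase to the SMD (solvation model based on density) continuum model of acetonitrile at B3LYP-D3(BJ)/def2-SVP, in electronic energy, lowers the barrier, counted from the reactant at its lowest located minimum, by 3.1 kcal/mol. Going from the gas phase to a conductor-like polarizable continuum model of toluene at B3LYP-D3(BJ)/def2-SVP, in electronic energy, lowers the barrier, counted from the reactant at its lowest located minimum, by 2.1 kcal/mol, and going from the gas phase to the SMD (solvation model based on density) continuum model of toluene at B3LYP-D3(BJ)/def2-SVP, in electronic energy, lowers the barrier, counted from the reactant at its lowest located minimum, by 1.3 kcal/mol.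

That leaves the question of where the step leads. The far end of the path brings a reaction energy in electronic energy between the minima at the two ends of the path at ωB97M-V/def2-TZVP//B3LYP-D3(BJ)/def2-SVP in the gas phase that comes to 3.8 kcal/mol. Beside it stands a reaction energy in electronic energy between the minima at the two ends of the path at B3LYP-D3(BJ)/def2-SVP in the gas phase that comes to 3.4 kcal/mol. The last figure is a reaction energy in electronic energy between the separate, relaxed molecules of the two sides at ωB97M-V/def2-TZVP//B3LYP-D3(BJ)/def2-SVP in the gas phase that comes to 6.5 kcal/mol. The blind forecast of 4.0 kcal/mol for the reaction energy in electronic energy between the separate, relaxed molecules of the two sides at ωB97M-V/def2-TZVP//B3LYP-D3(BJ)/def2-SVP in the gas phase was 2.5 kcal/mol too low.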